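At the reactant end of the path no bond has started to change, and the step as drawn reads `C/[N+:6]([O-:3])=[CH:4]/C#N.N#C[C:9]#[C:8]C#N>>C[N:6]1[O:3][C:8](C#N)=[C:9](C#N)[C@H:4]1C#N`. The step drawn here, read from left to right, is a 1,3-dipolar cycloaddition of a nitrone to an alkyne. The nitrone is `C/[N+:6]([O-:3])=[CH:4]/C#N`. Its three reacting atoms form the chain O3, N6, C4. O3 is joined to N6 alone and carries the formal negative charge. N6 carries the formal positive charge and is joined to O3, to C4 by a double bond, and to a methyl group. C4 bears one hydrogen and a cyano group. The alkyne is `N#C[C:9]#[C:8]C#N`. Its two reacting atoms, C8 and C9, are joined by a triple bond, and each of them bears a cyano group. The same group therefore stands at both ends of the triple bond, and the labels alone tell the two carbons apart: C8 is the carbon that meets O3, and C9 is the carbon that meets C4.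

Reading across the arrow, two bonds form. C4-C9 is a new bond between the carbon end of the nitrone and one alkyne carbon, and O3-C8 is a new bond between the oxygen end of the nitrone and the other alkyne carbon. Both belong to the same step. C4-N6 drops to a single bond, and C9-C8 drops to a double bond. N6-O3 is drawn as a single bond on both sides of the arrow. The product is `C[N:6]1[O:3][C:8](C#N)=[C:9](C#N)[C@H:4]1C#N`. It holds a five-membered ring, which runs N6, O3, C8, C9, C4 and back to N6. The formal charges of the nitrone are gone from this drawing. N6 keeps its methyl group and now has three single bonds, and O3 has two neighbours, N6 and C8. All three cyano groups stay on the carbons that bore them, one each on C4, C8 and C9, so every reacting carbon bears a cyano group. C4 now has four different neighbours, namely hydrogen, the cyano group, N6 and C9, and it is drawn as a stereocentre of one configuration. At the saddle point the reacting atoms O3, N6, C4, C9 and C8 form a ring of five atoms.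

A bond's progress is the share made of its change in Wiberg bond order from end to end of the path; the energies, electronic, in the gas phase, at B3LYP-D3(BJ)/def2-SVP, count from the complex of the two partners. The step has a barrier of 15.3 kcal/mol and a reaction energy of -32.7 kcal/mol. At the saddle point C4-C9 measures 2.25 Å (bond order 0.30) and O3-C8 measures 1.96 Å (bond order 0.38). On the mean the two forming bonds have come 33% of their way at the saddle point; the 223 steps of its class computed alike show a median of 31%, eight of ten between 28% and 33%: this step lies at the upper edge of that span, within a point of its end. Cut in two at their median reaction energy, -43.3 kcal/mol, these steps part so: the more downhill half has its saddle points at a median of 29%, the other half at 32%: in this class the bonds have come less far at the saddle points of the more downhill steps; this step is of the less downhill half. Its class beside two others computed alike, in the order of their median reaction energies; each gives that median and the median of how far the bonds have come at the saddle points: this step's class, 223 steps: -43.3 kcal/mol, 31%; a hetero-Diels-Alder reaction of a diene with a heterodienophile, 614 steps: -15.4 kcal/mol, 43%; a 1,3-dipolar cycloaddition of nitrous oxide to an alkene, 71 steps: +0.9 kcal/mol, 42%. Eight of ten or more of the steps of this step's class keep within 3 points of its median; allow for as much on a next step of the class; less far the more downhill that next step is. At the more reliable ωB97M-V/def2-TZVP the median reaction energy for the 1,3-dipolar cycloaddition of nitrous oxide to an alkene would be about -5 kcal/mol in place of +0.9 kcal/mol, so over half of the steps counted for it are downhill, not uphill.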